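Let us start with what the drawing shows. The diene `[CH2:4]=[CH:2]/[CH:9]=[CH:5]/C` carries a methyl group on C5, and its other end, C4, is a plain methylene. The alkene partner `[CH2:3]=[CH:7]C(=O)N(C)C` carries the dimethylamide group on C7, and C3 is its methylene end. In the product `C[C@H:5]1[CH:9]=[CH:2][CH2:4][C@@H:7](C(=O)N(C)C)[CH2:3]1` a ring of six atoms has closed. C4-C7 forms and C5-C3 forms. C2-C9 rises to a double bond. C4-C2, C9-C5 and C7-C3 each drop to a single bond. So the methyl carbon joins the unsubstituted alkene end, and the amide carbon joins the free diene end. The transition state is endo, with the diene s-cis.

Now we write "the barrier" on the board, and we have to ask: which barrier? In which kind of energy, and counted from where? We fix a convention: what follows is electronic energy at ωB97M-V/def2-TZVP on geometries from B3LYP-D3(BJ)/def2-SVP in the gas phase wherever nothing else is named, with each barrier counted from the separated molecules.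

For the bare saddle point the calculation gives a barrier of 17.3 kcal/mol in electronic energy above the separated molecules at ωB97M-V/def2-TZVP//B3LYP-D3(BJ)/def2-SVP in the gas phase. That is our reference line on the board.

Next we walk along the kinds of energy. Zero-point energy is the vibrational energy that a molecule keeps even in its lowest vibrational state. According to the calculation, going from electronic energy to electronic energy with zero-point energy raises the barrier by 2.1 kcal/mol. With thermal terms we arrive at a barrier of 18.3 kcal/mol in enthalpy above the separated molecules at ωB97M-V/def2-TZVP//B3LYP-D3(BJ)/def2-SVP in the gas phase. How does the picture look in free energy? The calculation gives a barrier of 33.4 kcal/mol in free energy (harmonic, 1 atm) above the separated molecules at ωB97M-V/def2-TZVP//B3LYP-D3(BJ)/def2-SVP in the gas phase. What does the treatment of the low modes do to it? We then obtain a barrier of 33.6 kcal/mol in free energy (low modes after Grimme, 1 atm) above the separated molecules at ωB97M-V/def2-TZVP//B3LYP-D3(BJ)/def2-SVP in the gas phase. And the standard state? With the same treatment of the low modes the calculation gives a barrier of 31.7 kcal/mol in free energy (low modes after Grimme, 1 M) above the separated molecules at ωB97M-V/def2-TZVP//B3LYP-D3(BJ)/def2-SVP in the gas phase.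

Now the other question on the board: from where do we count? For the second starting point the calculation gives a barrier of 20.9 kcal/mol in electronic energy above the complex of the two partners at ωB97M-V/def2-TZVP//B3LYP-D3(BJ)/def2-SVP in the gas phase. In free energy the calculation gives a barrier of 24.6 kcal/mol in free energy (low modes after Grimme, 1 atm) above the complex of the two partners at ωB97M-V/def2-TZVP//B3LYP-D3(BJ)/def2-SVP in the gas phase. How far apart do the two zeros lie? According to the calculation, counted from the complex of the two partners the barrier in electronic energy at B3LYP-D3(BJ)/def2-SVP in the gas phase is 5.3 kcal/mol higher than counted from the separated molecules. The depth of the complex is no sharp number here: in a double-zeta basis close partners borrow each other's basis functions, and that lowers both the complex and the transition state by a few kcal/mol against the separated molecules.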